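Two bonds have to be made and none broken outright in `C[C:5]#[N+:6][O-:8].CO/[CH:1]=[CH:2]/[N+](=O)[O-]>>CO[C@H:1]1[O:8][N:6]=[C:5](C)[C@@H:2]1[N+](=O)[O-]`: C5-C2 and O8-C1. One partner, `C[C:5]#[N+:6][O-:8]`, is a nitrile oxide: a methyl group on C5, a triple bond from C5 to N6, and a terminal O8, with a formal positive charge on N6 and a formal negative charge on O8. The other partner, `CO/[CH:1]=[CH:2]/[N+](=O)[O-]`, is an alkene whose double bond C2-C1 has one hydrogen at each end, a methoxy group on C1 and a nitro group on C2, the two groups drawn trans across the double bond. The two ends of the nitrile oxide, C5 and O8, take up the new bonds, and the two ends of the alkene, C2 and C1, receive them. The pairing as drawn joins C5 to the nitro-bearing C2 and O8 to the methoxy-bearing C1. Three atoms of one partner and two of the other thus end up in one ring: the product `CO[C@H:1]1[O:8][N:6]=[C:5](C)[C@@H:2]1[N+](=O)[O-]` is a five-membered ring of C1, O8, N6, C5 and C2. The triple bond C5-N6 drops to a double bond, the only one in that ring, and C2-C1 drops to a single bond. N6-O8 is drawn as a single bond on both sides, and the formal charges on N6 and O8 are gone from the product as drawn. C1 and C2 become stereocentres, each bearing one hydrogen. At the saddle point the reacting atoms form a ring of five atoms. How high does the calculation place this saddle point? No structure was relaxed in a solvent: each number there rests on single points at the gas-phase geometries and is set against the gas phase; energies are electronic, at B3LYP-D3(BJ)/def2-SVP, the barrier counted from the complex of the two partners; 0.5 kcal/mol or less counts as about the same. For the saddle point between these structures the calculation finds a barrier of 16.6 kcal/mol in the gas phase. The conductor-like model lowers the barrier by 0.9 kcal/mol in acetonitrile and lowers it by 0.4 kcal/mol in toluene: the second counts as about the same as in the gas phase. SMD lowers the barrier by 0.6 kcal/mol in acetonitrile and raises it by 0.2 kcal/mol in toluene: the second counts as about the same as in the gas phase. The nitro group stays on C2 and the methoxy group on C1 from alkene to ring. The two continuum models part most for toluene: SMD gives a barrier 0.6 kcal/mol higher than the conductor-like model. Charges are IAO charges. The labelled atoms are C5, N6 and O8 of the nitrile oxide and C1 and C2 of the alkene: at them C5-C2 and O8-C1 form, C5-N6 drops to a double bond and C2-C1 drops to a single bond, while N6-O8 is drawn single on both sides. The labelled atoms bear 0.13 e less charge, whatever its sign, at the transition state than at the reactant end of the path. In every 100 steps computed alike whose labelled atoms bear over 0.10 e less charge, signs aside, at the transition state, acetonitrile in the conductor-like model lowers the barrier in 31, raises it in 33 and leaves it about the same in 36: this step belongs to the 31 with the lower barrier; in SMD acetonitrile lowers this step's barrier.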